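The bonds to be made and broken in `FC[C:4]#[CH:1].Cl[B:2](Cl)[Cl:6]>>FC/[C:4](=[CH:1]/[B:2](Cl)Cl)[Cl:6]` are these: C1-B2 forms, C4-Cl6 forms, and B2-Cl6 breaks. The step drawn here, read from left to right, is a haloboration of an alkyne, boron and the halogen adding to one side over four centres. The alkyne is terminal: C1 carries a hydrogen atom, and C4 carries a fluoromethyl group. The other reactant is boron trichloride, in which B2 is bonded to three chlorine atoms, Cl6 among them. Cl6 passes from B2 to the internal alkyne carbon. C1-C4, a triple bond in the alkyne, is a double bond in the product. In that product, C1 bears the hydrogen atom and a dichloroboryl group, and C4 bears Cl6 and the fluoromethyl group. As drawn, B2 and Cl6 stand cis across the double bond, and the fluoromethyl group stands trans to B2. The geometries are those optimised in the gas phase, and a solvent model enters by single-point energies on them; every barrier is taken from the separated molecules; the barriers told here are electronic energies, all at B3LYP-D3(BJ)/def2-SVP. This step has a barrier of 13.9 kcal/mol in the gas phase and one of 11.2 kcal/mol in a conductor-like polarizable continuum model of acetonitrile: the change of medium shifts the barrier by -2.7 kcal/mol. Across the 56 steps counted in this class, this change of medium moves the barrier by -3.3 kcal/mol in the median; -5.6 kcal/mol to -1.0 kcal/mol covers eight of ten steps; this step, itself counted, lies within that span. Should a further step of the class come up, take 3.3 kcal/mol off the value in the gas phase, and the result estimates that step's barrier in the conductor-like model of acetonitrile; the margin on that is 2.3 kcal/mol, the span's greatest distance from the median; no error of a continuum model is in that margin, only the spread of the shift; more than half of the median shift is margin here (2.3 kcal/mol of 3.3 kcal/mol): the direction carries to a further step, the size much less so. Taking this step as the case, 13.9 kcal/mol less 3.3 kcal/mol is 10.6 kcal/mol, and the calculation in the conductor-like model of acetonitrile has 11.2 kcal/mol, and that leaves 0.6 kcal/mol, inside the margin; the barrier in the gas phase, left as it is, lies 2.7 kcal/mol from the value computed in the conductor-like model of acetonitrile.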